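`C1[CH2:7][CH:5]1[CH2:1][CH:8]=[O:3]`

Let us draw the ring in which the bonds change, atom by atom: O3, C8, C1, C5, C7, H7, and back to O3. At the saddle point these reacting atoms form a ring of six. The starting molecule is `C1[CH2:7][CH:5]1[CH2:1][CH:8]=[O:3]`, an aldehyde whose methylene carbon C1 hangs on C5 of a three-membered carbon ring, with H7 on the neighbouring ring carbon C7.

We walk round the loop. O3-H7 forms, and C7-H7 breaks, so the hydrogen passes from carbon to oxygen. C1-C5 breaks, and that cuts the side chain off. C5-C7 rises to a double bond. C8-C1 rises to a double bond, while O3-C8 drops to a single bond. What leaves the board is two molecules, `C1=CC1` and `C=CO`. One bond forms, two break, three change their order.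

Now we need a convention for the energies, and here it is: what follows is electronic energy at B3LYP-D3(BJ)/def2-SVP in the gas phase wherever nothing else is named, with each barrier counted from the minimum at the reactant end of the path. The saddle point and the minima on both sides of it were optimised at that level, and every other level is a single point on those geometries.

What do we want to know? How high is the climb to this six-atom ring? What does the whole step cost from end to end? And how far does the number differ when another level is named behind it?

For the climb, the calculation gives a barrier in electronic energy above the minimum at the reactant end of the path at B3LYP-D3(BJ)/def2-SVP in the gas phase that comes to 71.1 kcal/mol. From end to end we find a reaction energy in electronic energy between the minima at the two ends of the path at B3LYP-D3(BJ)/def2-SVP in the gas phase that comes to 57.6 kcal/mol.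

We begin with the closest relative by name, where the dispersion term is left out. That single point yields a barrier in electronic energy above the minimum at the reactant end of the path at B3LYP/def2-SVP//B3LYP-D3(BJ)/def2-SVP in the gas phase that comes to 72.3 kcal/mol. Put as a shift, at B3LYP-D3(BJ)/def2-SVP, in electronic energy, the D3(BJ) dispersion term lowers the barrier, counted from the minimum at the reactant end of the path, by 1.2 kcal/mol. The end-to-end value there is a reaction energy in electronic energy between the minima at the two ends of the path at B3LYP/def2-SVP//B3LYP-D3(BJ)/def2-SVP in the gas phase that comes to 55.9 kcal/mol.

Next on the board we write a barrier in electronic energy above the minimum at the reactant end of the path at M06-2X/def2-TZVP//B3LYP-D3(BJ)/def2-SVP in the gas phase that comes to 71.8 kcal/mol. Beside it stands a reaction energy in electronic energy between the minima at the two ends of the path at M06-2X/def2-TZVP//B3LYP-D3(BJ)/def2-SVP in the gas phase that comes to 54.0 kcal/mol. As for the shift, set against B3LYP-D3(BJ)/def2-SVP, M06-2X/def2-TZVP//B3LYP-D3(BJ)/def2-SVP moves the barrier, counted from the minimum at the reactant end of the path, by 0.8 kcal/mol, which counts as about the same, both in electronic energy in the gas phase.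

The final column has a barrier in electronic energy above the minimum at the reactant end of the path at ωB97M-V/def2-TZVP//B3LYP-D3(BJ)/def2-SVP in the gas phase that comes to 74.8 kcal/mol. Its companion is a reaction energy in electronic energy between the minima at the two ends of the path at ωB97M-V/def2-TZVP//B3LYP-D3(BJ)/def2-SVP in the gas phase that comes to 56.3 kcal/mol. And for this entry, set against B3LYP-D3(BJ)/def2-SVP, ωB97M-V/def2-TZVP//B3LYP-D3(BJ)/def2-SVP raises the barrier, counted from the minimum at the reactant end of the path, by 3.7 kcal/mol, both in electronic energy in the gas phase.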